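Let me read what is drawn: `C1CN(C)CCN1c1n[c:3](cc(NC)n1)[Cl:2].[NH:8]1CCCC1>>C1[NH+:8](CCC1)[c:3]1nc(nc(c1)NC)N1CCN(C)CC1.[Cl-:2]`. The substrate has a six-membered ring with two ring nitrogens. I take C3 next. It carries Cl2, and its two ring neighbours are a nitrogen and a carbon that bears hydrogen. Beyond that carbon sits the methylamino group. Beyond that nitrogen, on the ring carbon between the two ring nitrogens, sits the methylpiperazinyl group. The pyrrolidine is a five-membered ring. N8 is its one nitrogen, with one hydrogen on it. On the right of the arrow, C3-N8 forms and C3-Cl2 breaks. N8 keeps its hydrogen and carries a positive formal charge, and Cl2 is chloride.

The drawing shows an attack of a neutral amine on a chlorine-bearing heteroaryl carbon.

How large is the barrier? Which kind of energy does that number belong to, and from where do I count it? I fix my terms here: the scale is gas-phase electronic energy, from the isolated molecules, save where noted. A neural network potential named OrbMol v2 supplied energies and coordinates.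

The calculation gives the step a 16.2 kcal/mol barrier in electronic energy above the separate molecules. That is my first number. The path started from one initial conformer.

Now I change the kind of energy and go to free energy. Its low modes need one sentence: each vibration's entropy lies between that of a harmonic oscillator and that of a free rotor, the softer vibrations sitting closer to the rotor, while zero-point energy and enthalpy stay harmonic. Free energy (low modes after Grimme, at 298 K and 1 atm) instead of electronic energy raises the barrier from the separate molecules by 15.1 kcal/mol. I write the step down with a 31.3 kcal/mol barrier in free energy above the separated molecules.

Next question: from where do I count? Two partners give me two zeros, the separate molecules and the two partners bound in one minimum. From the complex of the two partners the electronic barrier is 5.7 kcal/mol higher than from the isolated molecules. I note for the step a 21.9 kcal/mol barrier in electronic energy above the two partners' complex. Beside it I place a 24.1 kcal/mol barrier in free energy above the partners' complex.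

Where does the step lead? On the right stand the substituted ring with N8 on C3, and chloride. This step has a reaction energy that comes to -18.5 kcal/mol in electronic energy from the first minimum to the last, with the products still together as an ion pair (from the complex, not from the isolated molecules). The potential mimics ωB97M-V with def2-TZVPD. To agree with DFT on like steps, the energy of the saddle point was lowered by three tenths of a kcal/mol.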